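In `COC(=O)[CH:2]=[N+:7]=[N-:4].c1coc(C[C:1]#[CH:3])n1>>COC(=O)[C@H:2]1[N:7]=[N:4][C:1](Cc2ncco2)=[CH:3]1`, the ester group sits on C2, the carbon that bears a hydrogen and the diazo unit N7 and N4. On the other molecule, C3 is the alkyne end that carries a hydrogen, while C1 carries a methylene group linking the triple bond to a five-membered ring of oxygen, nitrogen and three carbons. C2 must become joined to C3 and N4 to C1, so two bonds form: C2-C3 and N4-C1. The drawn product holds a ring of five atoms, C2, N7, N4, C1 and C3. In it, C2-N7 drops to a single bond, and the triple bond C3-C1 has become a double bond. The step drawn here, read from left to right, is a 1,3-dipolar cycloaddition of a diazo compound to an alkyne.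

The saddle point and the minima on both sides were optimised at B3LYP-D3(BJ)/def2-SVP, and every other level named below is a single point on those geometries. At the saddle point the reacting atoms form a ring of five atoms, and the carbonyl group on C2 is s-trans. How high is the barrier on these structures, and how far does the number differ from level to level?

The level is B3LYP-D3(BJ)/def2-SVP in the gas phase and the energies are given in electronic energy, unless something else is named; a barrier is counted from the separated molecules. The geometry's own level gives a 14.7 kcal/mol barrier in electronic energy above the separated molecules at B3LYP-D3(BJ)/def2-SVP in the gas phase. For the whole step it has a reaction energy in electronic energy between the separate, relaxed molecules of the two sides at B3LYP-D3(BJ)/def2-SVP in the gas phase that comes to -48.2 kcal/mol.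

A change of basis set comes first, and on the same geometries the calculation yields a 13.1 kcal/mol barrier in electronic energy above the separated molecules at B3LYP-D3(BJ)/6-31G(d)//B3LYP-D3(BJ)/def2-SVP in the gas phase. Beside this barrier stands a reaction energy in electronic energy between the separate, relaxed molecules of the two sides at B3LYP-D3(BJ)/6-31G(d)//B3LYP-D3(BJ)/def2-SVP in the gas phase that comes to -51.7 kcal/mol. From B3LYP-D3(BJ)/def2-SVP to B3LYP-D3(BJ)/6-31G(d)//B3LYP-D3(BJ)/def2-SVP the barrier, counted from the separated molecules, falls by 1.6 kcal/mol; both barriers are in electronic energy in the gas phase.

What of other functionals, each with its own basis set? The first of them yields a 15.9 kcal/mol barrier in electronic energy above the separated molecules at PBE0-D3(BJ)/def2-TZVP//B3LYP-D3(BJ)/def2-SVP in the gas phase. Its energy for the whole step is a reaction energy in electronic energy between the separate, relaxed molecules of the two sides at PBE0-D3(BJ)/def2-TZVP//B3LYP-D3(BJ)/def2-SVP in the gas phase that comes to -52.6 kcal/mol. From B3LYP-D3(BJ)/def2-SVP to PBE0-D3(BJ)/def2-TZVP//B3LYP-D3(BJ)/def2-SVP the barrier, counted from the separated molecules, rises by 1.2 kcal/mol; both barriers are in electronic energy in the gas phase.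

Next comes an 18.5 kcal/mol barrier in electronic energy above the separated molecules at M06-2X/6-311+G(d,p)//B3LYP-D3(BJ)/def2-SVP in the gas phase. With it stands a reaction energy in electronic energy between the separate, relaxed molecules of the two sides at M06-2X/6-311+G(d,p)//B3LYP-D3(BJ)/def2-SVP in the gas phase that comes to -47.4 kcal/mol. From B3LYP-D3(BJ)/def2-SVP to M06-2X/6-311+G(d,p)//B3LYP-D3(BJ)/def2-SVP the barrier, counted from the separated molecules, rises by 3.8 kcal/mol; both barriers are in electronic energy in the gas phase.

The remaining level, on those geometries, gives an 18.0 kcal/mol barrier in electronic energy above the separated molecules at ωB97X-D/def2-SVP//B3LYP-D3(BJ)/def2-SVP in the gas phase. The step there has a reaction energy in electronic energy between the separate, relaxed molecules of the two sides at ωB97X-D/def2-SVP//B3LYP-D3(BJ)/def2-SVP in the gas phase that comes to -53.9 kcal/mol. From B3LYP-D3(BJ)/def2-SVP to ωB97X-D/def2-SVP//B3LYP-D3(BJ)/def2-SVP the barrier, counted from the separated molecules, rises by 3.3 kcal/mol; both barriers are in electronic energy in the gas phase.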